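The ring of six reacting atoms in `Br/[CH:2]=[CH:8]/[CH:5]=[CH2:4].C/[CH:9]=[CH:6]/C=O>>C[C@H:9]1[CH2:4][CH:5]=[CH:8][C@H:2](Br)[C@@H:6]1C=O` runs C2, C8, C5, C4, C9, C6 and closes back on C2. The same ring, with the same labels, stands in `CS/[CH:2]=[CH:8]/[CH:5]=[CH2:4].C/[CH:9]=[CH:6]/C=O>>CS[C@@H:2]1[CH:8]=[CH:5][CH2:4][C@@H:9](C)[C@@H:6]1C=O`. Two bonds form, C4-C9 and C2-C6. C5-C8 rises to a double bond, and C4-C5, C8-C2 and C9-C6 each drop to a single bond.

The two reactions differ in one group. The diene is `[CH2:4]=[CH:5]/[CH:8]=[CH:2]/Br` in the bromo member and `[CH2:4]=[CH:5]/[CH:8]=[CH:2]/SC` in the methylthio member, and the group in question stands on C2. The second reactant, `C/[CH:9]=[CH:6]/C=O`, is the same in both, with its formyl group on C6 and its methyl group on C9. The change therefore sits directly on a reacting atom, one that gains a bond. Two questions are open. What does exchanging the group do to the barrier? And what does it do at the transition state, both at the bond that C2 gains and at the bond closing between C4 and C9?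

For the energies, what follows is electronic energy at ωB97M-V/def2-TZVP on geometries from B3LYP-D3(BJ)/def2-SVP in the gas phase, with each barrier counted from the separated molecules, wherever nothing else is named. In the calculation, going from the methylthio member to the bromo member raises the barrier in electronic energy above the separated molecules at ωB97M-V/def2-TZVP//B3LYP-D3(BJ)/def2-SVP in the gas phase by 2.8 kcal/mol, from 15.7 kcal/mol to 18.5 kcal/mol.

Now the two transition states, taken one member beside the other. For what comes here, charges are IAO charges and bond orders are Wiberg bond orders in the IAO basis, at B3LYP-D3(BJ)/def2-SVP. As to their place on the path, the transition state is early in both members. The group stands on C2. The bond to look at next is C2-C6. In the optimised structures, C2-C6 at the transition state of the bromo member, 2.53 Å, is shorter than that bond at the transition state of the methylthio member, 2.69 Å. The remaining new bond, C4-C9, joins the methylene end of the diene to C9. For this bond, C4-C9 at the transition state of the methylthio member, 1.99 Å, is shorter than that bond at the transition state of the bromo member, 2.03 Å. Which of the two new bonds has come further within each member? At the transition state of the methylthio member, C2-C6 is less advanced than C4-C9, and C4-C9 is further along than C2-C6 at the transition state of the bromo member.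

What charge sits on the atom that carries the group? On the computed charges, the charge on C2 at the transition state of the bromo member, -0.19 e, is more positive than that at the transition state of the methylthio member, -0.24 e. The atom that C2 is bonding to shows a charge of -0.22 e on C6 at the transition state of the methylthio member, and a charge of -0.20 e on C6 at the transition state of the bromo member. At the two atoms of the remaining new bond, the two members are about the same in the charge on C4 and the charge on C9, all at the transition state.

The step ends in a ring of six carbons, `C[C@H]1CC=C[C@H](Br)[C@@H]1C=O` on one side and `CS[C@@H]1C=CC[C@@H](C)[C@@H]1C=O` on the other. Where do the two reactions end in energy? As computed, the reaction energy in electronic energy between the separate, relaxed molecules of the two sides at ωB97M-V/def2-TZVP//B3LYP-D3(BJ)/def2-SVP in the gas phase for the bromo member, -42.6 kcal/mol, is lower than that for the methylthio member, -40.2 kcal/mol. Read at the level of the geometries, the barrier in electronic energy above the separated molecules at B3LYP-D3(BJ)/def2-SVP in the gas phase for the bromo member, 11.5 kcal/mol, is higher than that for the methylthio member, 8.2 kcal/mol.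

And the C2-C6 distance at the transition state, how does it go with the barrier?

In this pair the lower barrier in electronic energy above the separated molecules at ωB97M-V/def2-TZVP//B3LYP-D3(BJ)/def2-SVP in the gas phase goes with the longer C2-C6 distance at the transition state.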